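`Cc1ccc(/[N:8]=[CH:6]/[C:3](C)=[N+:7]=[N-:2])cc1`

Look at the bonds to be made and broken among N8, C6, C3, N7 and N2, and read them off the reaction as drawn: `Cc1ccc(/[N:8]=[CH:6]/[C:3](C)=[N+:7]=[N-:2])cc1>>Cc1ccc(-[n:8]2[cH:6][c:3](C)[n:7][n:2]2)cc1`. As drawn, from left to right, this step is a ring closure of an alpha-diazoimine to a 1,2,3-triazole.

What has to be made? One new bond, N8-N2, forms, and it joins the two ends of the open chain. What has to be broken? As drawn, no bond among these atoms breaks; the other changes are changes of order. N8-C6, the double bond of the imine, drops to a single bond. C6-C3, a single bond in the reactant, rises to a double bond. C3-N7, a double bond in the reactant, drops to a single bond. And N7-N2? You see it drawn in the diazo group of the reactant, and you find the same two atoms bonded in the product.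

Now go along the reactant. What sits on each atom? N8 carries the para-tolyl group, a benzene ring with a methyl group opposite the nitrogen, and N8 is double-bonded to C6. C6 bears one hydrogen and is joined to C3. C3 bears a methyl group and is the carbon of the diazo group, double-bonded to N7. N7 carries the formal positive charge, and N2, at the end of the chain, carries the formal negative charge.

And the product? The new N8-N2 bond closes a five-membered ring of three nitrogens and two carbons. N8 now bears the para-tolyl group and two ring bonds, C6 keeps its hydrogen, C3 keeps its methyl group, and N7 and N2 bear no group and no formal charge.

Gas phase, electronic energies, barriers from the minimum at the reactant end of the path; the geometries come from B3LYP-D3(BJ)/def2-SVP. This step's barrier reads 6.6 kcal/mol at B3LYP-D3(BJ)/def2-SVP and 8.8 kcal/mol at ωB97M-V/def2-TZVP, a move by +2.2 kcal/mol. That move has a median of +2.3 kcal/mol in its class (31 steps computed alike) and runs from +2.1 kcal/mol to +2.3 kcal/mol in eight of ten: this step lies inside that span. For a next step of this class computed alike: add the class's median to the barrier at B3LYP-D3(BJ)/def2-SVP and allow for 0.2 kcal/mol: in eight of ten or more of these steps the sum lay that near the barrier at ωB97M-V/def2-TZVP. For this step too the sum came within the allowance: 8.9 kcal/mol, 0.1 kcal/mol from its barrier at ωB97M-V/def2-TZVP; without the median added the miss is 2.2 kcal/mol; this step is itself among the 31 steps counted.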